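`C[C:2](=[O:8])[N:7](O)[CH2:1]N`

Four atoms carry every change in this step: C1, N7, C2 and O8, and at the saddle point they close into a ring of four atoms. In the reactant `C[C:2](=[O:8])[N:7](O)[CH2:1]N` the methylene carbon C1 is bonded to N7, the nitrogen that also bears a hydroxyl group and the acetyl carbon C2. O8 is the carbonyl oxygen on C2. In the product `C/[C:2]([O:8][CH2:1]N)=[N:7]\O` the same methylene carbon, still holding its amino group, is attached to O8.

Which bonds must change to get from one drawing to the other? C1-N7 breaks and C1-O8 forms, so the aminomethyl group moves from nitrogen to oxygen across C2. C2-O8 drops to a single bond, and C2-N7 rises to a double bond. Nothing outside the four atoms changes its connections.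

How high does the saddle point of such a shift lie, and how much does the answer move when the same structures are evaluated with another functional and another basis set? A convention is needed for any answer: the level is B3LYP-D3(BJ)/def2-SVP in the gas phase and the energies are given in electronic energy, unless something else is named; a barrier is counted from the minimum at the reactant end of the path.

At the level that produced the structures, the calculation gives a barrier of 49.9 kcal/mol in electronic energy above the minimum at the reactant end of the path at B3LYP-D3(BJ)/def2-SVP in the gas phase.

What do the other levels give for the climb? With the dispersion term left off, the calculation gives a barrier of 49.4 kcal/mol in electronic energy above the minimum at the reactant end of the path at B3LYP/def2-SVP//B3LYP-D3(BJ)/def2-SVP in the gas phase. The next functional comes with the second basis set, and the result is a barrier of 54.6 kcal/mol in electronic energy above the minimum at the reactant end of the path at M06-2X/def2-TZVP//B3LYP-D3(BJ)/def2-SVP in the gas phase. The third functional, in that same basis set, yields a barrier of 52.1 kcal/mol in electronic energy above the minimum at the reactant end of the path at ωB97M-V/def2-TZVP//B3LYP-D3(BJ)/def2-SVP in the gas phase.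

Where does the product end stand against the reactant end? The geometry's own level gives a reaction energy of 10.2 kcal/mol in electronic energy between the minima at the two ends of the path at B3LYP-D3(BJ)/def2-SVP in the gas phase. The single points follow in the same order of levels, beginning with a reaction energy of 9.5 kcal/mol in electronic energy between the minima at the two ends of the path at B3LYP/def2-SVP//B3LYP-D3(BJ)/def2-SVP in the gas phase. Then come a reaction energy of 8.3 kcal/mol in electronic energy between the minima at the two ends of the path at M06-2X/def2-TZVP//B3LYP-D3(BJ)/def2-SVP in the gas phase and a reaction energy of 9.1 kcal/mol in electronic energy between the minima at the two ends of the path at ωB97M-V/def2-TZVP//B3LYP-D3(BJ)/def2-SVP in the gas phase.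

How does each barrier stand against the one at the geometry's own level? Going from B3LYP-D3(BJ)/def2-SVP to B3LYP/def2-SVP//B3LYP-D3(BJ)/def2-SVP, in electronic energy in the gas phase, moves the barrier, counted from the minimum at the reactant end of the path, by 0.4 kcal/mol, which counts as about the same. Going from B3LYP-D3(BJ)/def2-SVP to M06-2X/def2-TZVP//B3LYP-D3(BJ)/def2-SVP, in electronic energy in the gas phase, raises the barrier, counted from the minimum at the reactant end of the path, by 4.7 kcal/mol. Going from B3LYP-D3(BJ)/def2-SVP to ωB97M-V/def2-TZVP//B3LYP-D3(BJ)/def2-SVP, in electronic energy in the gas phase, raises the barrier, counted from the minimum at the reactant end of the path, by 2.2 kcal/mol.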